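Two reactions to keep straight: `C/[C:3](C1OCCO1)=[S+:6]\[O-:9].COC(=O)[CH:2]=[CH2:7]>>COC(=O)[C@H:2]1[O:9][S:6][C@@:3](C)(C2OCCO2)[CH2:7]1` and `CC/[C:3](C)=[S+:6]/[O-:9].COC(=O)[CH:2]=[CH2:7]>>CC[C@@:3]1(C)[S:6][O:9][C@@H:2](C(=O)OC)[CH2:7]1`. The two reactions shown share their class: either one, taken from left to right as drawn, is a 1,3-dipolar cycloaddition of a sulfine (a thiocarbonyl oxide) to an alkene.

One change separates them: C3 carries a 1,3-dioxolan-2-yl group in the 1,3-dioxolan-2-yl member and an ethyl group in the ethyl member. Left-hand side, in both members: two molecules. One is the sulfine, with a methyl group as the second substituent on C3, a double bond C3 to S6, the positive formal charge on S6 and the negative one on O9. The other is the alkene, methyl acrylate, with the methoxycarbonyl group on C2 and C7 as the methylene end.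

Right-hand side: one neutral molecule, a saturated five-membered ring running C3, S6, O9, C2, C7 and back to C3. It has two bonds that the left-hand side lacks: C3-C7 and O9-C2 form. C3-S6 drops to a single bond, and C7-C2 drops to a single bond.

Where the changed group sits: directly on C3 on both sides, so on an atom whose bonds change. On the left, that atom is the double-bonded sulfine carbon; on the right, it is a ring carbon bonded to S6 and C7. The atoms of the O9-C2 bond are each one atom removed from C3.

Gas phase and electronic energy are common to the four reaction energies; the structures of reactants and products were optimised once, at B3LYP-D3(BJ)/def2-SVP, and both levels use them; both reaction energies are defined alike: the difference between the separate, relaxed molecules of the two sides, with the left-hand side subtracted; two reaction energies within 1.0 kcal/mol of each other are too close to call; otherwise the more negative one is named as the lower. At M06-2X/def2-TZVP, -36.1 kcal/mol is computed as the reaction energy of the 1,3-dioxolan-2-yl member, -29.2 kcal/mol as that of the ethyl member: the 1,3-dioxolan-2-yl member is lower in reaction energy by 6.9 kcal/mol. The 1,3-dioxolan-2-yl member has a reaction energy of -35.7 kcal/mol at ωB97M-V/def2-TZVP, the ethyl member one of -29.2 kcal/mol; the 1,3-dioxolan-2-yl member's reaction energy is the lower of the two, by 6.5 kcal/mol. The difference, the ethyl member's reaction energy less the 1,3-dioxolan-2-yl member's, is what a formal exchange would cost or give: the ethyl member's reaction forwards together with the 1,3-dioxolan-2-yl member's backwards. Between M06-2X/def2-TZVP and ωB97M-V/def2-TZVP the shifts in reaction energy are +0.4 kcal/mol for the 1,3-dioxolan-2-yl member, 0.0 kcal/mol for the ethyl member: the difference goes from +6.9 kcal/mol to +6.5 kcal/mol, a change of 0.4 kcal/mol. For 480 pairs from 376 reactions of the class, signs aside, the median is 0.6 kcal/mol for a reaction energy's shift and 0.3 kcal/mol for a difference's change, and 0.7 kcal/mol bounds the change in eight pairs out of ten; a lower member is named at M06-2X/def2-TZVP in 354 pairs; at ωB97M-V/def2-TZVP that member stays lower in 334, gives way in none, and the call is too close in 20; this pair was itself counted. On a further pair from this class, the difference at M06-2X/def2-TZVP is kept as the estimate at ωB97M-V/def2-TZVP, with 0.7 kcal/mol either way covering eight cases out of ten; of the 354 ranked pairs the ranking survives in 334; one reaction energy alone shifts by 0.6 kcal/mol in the median, at least double the 0.3 kcal/mol of a difference; the 0.7 kcal/mol reflects how the differences scatter, not how accurate either level is. This pair's own difference changes by 0.4 kcal/mol between the two settings, within the rule's 0.7 kcal/mol; and the 1,3-dioxolan-2-yl member keeps the lower reaction energy from M06-2X/def2-TZVP to ωB97M-V/def2-TZVP.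

How often such an estimate holds was counted on some computed cases of the class; for further cases it may hold less often.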